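`C[C@@H:6]([CH3:3])[O:2][C:7](C(F)(F)F)=[O:9]`

Let us begin with what sits on the board. C6 carries a methyl group, the carbon C3 and the ester oxygen O2. C3 carries H3. O2 links C6 to C7, and C7 bears the trifluoromethyl group and the carbonyl oxygen O9. Written out, we have `C[C@@H:6]([CH3:3])[O:2][C:7](C(F)(F)F)=[O:9]>>C[CH:6]=[CH2:3].FC(F)(F)[C:7](=[O:2])[OH:9]`. As drawn, from left to right, this step is an ester pyrolysis (syn elimination of an acid from a carboxylic or carbonic ester). Reading across the arrow, H3-O9 forms, while H3-C3 and C6-O2 break. C3-C6 rises to a double bond, O2-C7 rises to a double bond, and C7-O9 drops to a single bond. Traced round, C3, H3, O9, C7, O2 and C6 make a ring of six atoms at the transition state.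

What might one expect of these groups? The forecaster expected a single transition state and no intermediate on the path. The forecaster reasoned that the trifluoromethyl group would make O2 a better leaving group. It thought that this group would make O9 a weaker base. That should work against the proton transfer, but the forecaster judged that the leaving-group effect would dominate. The methyl group on C6 should stabilize the partial positive character expected at that carbon. The forecaster argued that the polarized ester bond would be the weaker link. It expected C6-O2 to change earlier along the path than H3-O9. The forecaster pictured the hydrogen between C3 and O9 at the transition state, and it judged the position central. The forecaster inferred a barrier from these effects.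

Now we turn to the calculation. What follows is electronic energy at B3LYP-D3(BJ)/def2-SVP in the gas phase wherever nothing else is named, with each barrier counted from the minimum at the reactant end of the path. Likewise, by bond order is meant the Wiberg bond order in the IAO basis. Let us put the pointer on H3 and O2, where at 26% of the stretch of the path in which the bonds change the electronic energy at B3LYP-D3(BJ)/def2-SVP in the gas phase is 27.0 kcal/mol above the minimum at the reactant end of the path, with H3-O9 at 1.80 Å (bond order 0.05), H3-C3 at 1.10 Å (0.86), C6-O2 at 1.83 Å (0.66).

Where does the transition state lie? The transition state comes at 67% of the stretch of the path in which the bonds change. The blind forecast that the transition state would be central holds: the three forming and breaking bonds have made 53% of their change in bond order at the transition state, on average: by that measure (under 40% early, over 60% late) it is central; where it lies on the way, in per cent of the stretch, is another measure.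

We set C6-O2 against the other two bonds at that point. At the transition state, C6-O2 is further along than H3-O9, and at the transition state, H3-C3 is less advanced than C6-O2. Next comes the midpoint of each drawn bond. C6-O2 is half changed at 54% of the stretch of the path in which the bonds change; H3-C3 is half changed at 68% of that stretch; H3-O9 is half changed at 70% of that stretch. On the sequence, the blind forecast that C6-O2 would change before H3-O9 along the path has the numbers leaning in its favor: they put C6-O2 ahead, though not by enough on every measure for a firm call.

How high is the saddle point? The calculation gives a barrier of 45.0 kcal/mol in electronic energy above the minimum at the reactant end of the path at ωB97M-V/def2-TZVP//B3LYP-D3(BJ)/def2-SVP in the gas phase, next to a barrier of 41.4 kcal/mol in electronic energy above the minimum at the reactant end of the path at B3LYP-D3(BJ)/def2-SVP in the gas phase. The blind forecast of 38.0 kcal/mol for the barrier in electronic energy above the minimum at the reactant end of the path at B3LYP-D3(BJ)/def2-SVP in the gas phase was 3.4 kcal/mol too low. As for the outline of the path, the blind forecast that the path would run in one stage holds: the path runs in one stage.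

We go on past the saddle point. Back to H3 and O2, then: at 76% of the stretch of the path in which the bonds change the electronic energy at B3LYP-D3(BJ)/def2-SVP in the gas phase is 37.1 kcal/mol above the minimum at the reactant end of the path, with H3-O9 at 1.15 Å (bond order 0.55), H3-C3 at 1.50 Å (0.27), C6-O2 at 2.20 Å (0.12). At 76% of that stretch the path is not yet at its end: the energy there lies 22.9 kcal/mol above the minimum at the product end of the path. The calculation closes with a reaction energy in electronic energy between the minima at the two ends of the path at B3LYP-D3(BJ)/def2-SVP in the gas phase that comes to 14.2 kcal/mol.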